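Which bonds have to be made and broken in `CC[N+:2](=[CH2:3])[O-:1].O=C(C(F)(F)F)[CH:4]=[CH2:6]>>CC[N:2]1[CH2:3][C@H:4](C(=O)C(F)(F)F)[CH2:6][O:1]1`?

The step drawn here, read from left to right, is a 1,3-dipolar cycloaddition of a nitrone to an alkene.

Two bonds form, C3-C4 and O1-C6. No bond breaks outright: C3-N2 drops to a single bond, and C4-C6 drops to a single bond.

What are the two molecules on the left? The nitrone `[CH2:3]=[N+:2]([O-:1])CC` has a chain of three atoms, C3, N2 and O1. N2 carries the ethyl group and a formal positive charge, O1 carries a formal negative charge, and C3 is a methylene end. The alkene `[CH2:6]=[CH:4]C(=O)C(F)(F)F` has its double bond between C4 and C6. C4 carries one hydrogen and the trifluoroacetyl group, joined through its carbonyl carbon, and C6 is a methylene end.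

What stands on the right? The product `CC[N:2]1[CH2:3][C@H:4](C(=O)C(F)(F)F)[CH2:6][O:1]1` is one neutral molecule, with a saturated ring of five atoms in the order O1, N2, C3, C4, C6. Oxygen and nitrogen are neighbours in this ring. N2 has three single bonds, to O1, to C3 and to the ethyl group, and it bears no formal charge. C3 and C6 are methylene groups. C4 is a stereocentre, drawn as one configuration, and bears the trifluoroacetyl group.

Electronic energies in the gas phase are used throughout; reaction energies are differences between the separate, relaxed molecules of the two sides; both levels are run on one set of geometries, from B3LYP-D3(BJ)/def2-SVP.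

This step's reaction energy is -29.3 kcal/mol at B3LYP-D3(BJ)/def2-SVP and -32.4 kcal/mol at ωB97M-V/def2-TZVP; that is a shift of -3.1 kcal/mol.

For this class (482 counted steps), the shift has its median at -3.8 kcal/mol; -6.0 kcal/mol to -2.4 kcal/mol holds eight of ten; this step is among those counted and lies inside that span.

On a further step of the class, the class's rule gives its reaction energy at ωB97M-V/def2-TZVP as the one at B3LYP-D3(BJ)/def2-SVP less 3.8 kcal/mol, allowing 2.2 kcal/mol, as far as that span reaches from the median; that margin is on the change of level alone.

Applied to this step, the rule turns -29.3 kcal/mol into -33.1 kcal/mol (less 3.8 kcal/mol); at ωB97M-V/def2-TZVP the calculation gives -32.4 kcal/mol; the difference, 0.7 kcal/mol, is inside the margin.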